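Which groups sit on the atoms that react? The drawing settles that much: `COC(OC)[C:3]#[N+:8][S-:6].C[C:4]#[C:1]C=O>>COC(OC)[c:3]1[n:8][s:6][c:4](C)[c:1]1C=O`. C3 carries a dimethoxymethyl group and a triple bond to N8, and N8 is joined to S6. N8 bears the formal plus charge and S6 the formal minus charge. C1 carries the aldehyde group and C4 a methyl group, and a triple bond joins C1 and C4. The step drawn here, read from left to right, is a 1,3-dipolar cycloaddition of a nitrile sulfide to an alkyne. Which bonds have to appear? C3-C1 and S6-C4 are the two new bonds. The drawn product holds a five-membered ring of three carbons, a nitrogen and a sulfur.

How high should the climb to that ring be? The forecaster reasoned that the aldehyde group would lower the empty orbital of the alkyne. It reasoned that this would narrow the gap to the filled orbital of the dipole. The forecaster assumed that a high-energy, weakly bound dipole would pay a small distortion penalty. It expected a low barrier on those counts. And what should the whole step release? The forecaster reasoned that two pi bonds would be traded for two sigma bonds. It expected a strongly negative reaction energy, since an aromatic heterocycle would form and the unstable dipole would be consumed.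

Any figure needs a yardstick, so that comes next. What follows is electronic energy at ωB97M-V/def2-TZVP on geometries from B3LYP-D3(BJ)/def2-SVP in the gas phase wherever nothing else is named, with each barrier counted from the separated molecules. The saddle point presents a barrier of 4.4 kcal/mol in electronic energy above the separated molecules at ωB97M-V/def2-TZVP//B3LYP-D3(BJ)/def2-SVP in the gas phase. On the height of that saddle point, the blind forecast of 11.0 kcal/mol for the barrier in electronic energy above the separated molecules at ωB97M-V/def2-TZVP//B3LYP-D3(BJ)/def2-SVP in the gas phase lies 6.6 kcal/mol over the calculated value.

Is that bare figure the whole story? Zero-point energy is the next thing to ask about. The calculation reaches a barrier of 5.6 kcal/mol in electronic energy with zero-point energy above the separated molecules at ωB97M-V/def2-TZVP//B3LYP-D3(BJ)/def2-SVP in the gas phase. Here, going from electronic energy to electronic energy with zero-point energy at B3LYP-D3(BJ)/def2-SVP in the gas phase raises the barrier, counted from the separated molecules, by 1.2 kcal/mol.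

The enthalpy of activation is the heat that must go in at constant pressure to bring the reactants to the saddle point. The same saddle point now has a barrier of 5.0 kcal/mol in enthalpy above the separated molecules at ωB97M-V/def2-TZVP//B3LYP-D3(BJ)/def2-SVP in the gas phase. Beside that figure, going from electronic energy to enthalpy at B3LYP-D3(BJ)/def2-SVP in the gas phase moves the barrier, counted from the separated molecules, by 0.6 kcal/mol, which counts as about the same.

What about free energy? The computed value is a barrier of 19.8 kcal/mol in free energy (harmonic, 1 atm) above the separated molecules at ωB97M-V/def2-TZVP//B3LYP-D3(BJ)/def2-SVP in the gas phase. In step with that, going from electronic energy to free energy (harmonic, 1 atm) at B3LYP-D3(BJ)/def2-SVP in the gas phase raises the barrier, counted from the separated molecules, by 15.4 kcal/mol.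

Does the handling of the low modes matter? Handled apart, they yield a barrier of 19.6 kcal/mol in free energy (low modes after Grimme, 1 atm) above the separated molecules at ωB97M-V/def2-TZVP//B3LYP-D3(BJ)/def2-SVP in the gas phase.

And how much hangs on the standard state? The harmonic treatment then comes to a barrier of 17.9 kcal/mol in free energy (harmonic, 1 M) above the separated molecules at ωB97M-V/def2-TZVP//B3LYP-D3(BJ)/def2-SVP in the gas phase. The treatment of the low modes comes to a barrier of 17.7 kcal/mol in free energy (low modes after Grimme, 1 M) above the separated molecules at ωB97M-V/def2-TZVP//B3LYP-D3(BJ)/def2-SVP in the gas phase.

Where does the step lead? The path ends with a reaction energy in electronic energy between the minima at the two ends of the path at ωB97M-V/def2-TZVP//B3LYP-D3(BJ)/def2-SVP in the gas phase that comes to -81.2 kcal/mol. The step also has a reaction energy in electronic energy between the minima at the two ends of the path at B3LYP-D3(BJ)/def2-SVP in the gas phase that comes to -73.6 kcal/mol. The two sides have a reaction energy in electronic energy between the separate, relaxed molecules of the two sides at ωB97M-V/def2-TZVP//B3LYP-D3(BJ)/def2-SVP in the gas phase that comes to -93.8 kcal/mol. The blind forecast of -72.0 kcal/mol for the reaction energy in electronic energy between the separate, relaxed molecules of the two sides at ωB97M-V/def2-TZVP//B3LYP-D3(BJ)/def2-SVP in the gas phase lies 21.8 kcal/mol over the calculated value.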